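`F/[CH:4]=[CH:7]/[CH:6]=[CH2:1].C1CC([CH:9]=[O:3])C1`

Six atoms make up the ring in which the bonds change: C4, C7, C6 and C1 of `C=C/C=C/F`, and C9 and O3 of `O=CC1CCC1`. The reaction as drawn is `F/[CH:4]=[CH:7]/[CH:6]=[CH2:1].C1CC([CH:9]=[O:3])C1>>F[C@@H:4]1[CH:7]=[CH:6][CH2:1][O:3][C@H:9]1C1CCC1`. The step drawn here, read from left to right, is a hetero-Diels-Alder reaction of a diene with a heterodienophile. Two bonds form in the same step, C4-C9 and C1-O3. C4 carries the fluorine and C9 carries the cyclobutyl group, and these two atoms end up as neighbours in the product ring. The reactants bring three double bonds into the ring and the product keeps one: C9-O3, C4-C7 and C6-C1 each drop to a single bond, and C7-C6 rises to a double bond. The transition state is exo, with the cyclobutyl group as the reference group.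

How high is the barrier of this step? One saddle point can carry several numbers, so the question divides. From which starting point is the climb counted, what happens to it from one level of theory to the next, and what does a continuum solvent do to it?

Unless something else is named, an energy here is an electronic energy at ωB97M-V/def2-TZVP on geometries from B3LYP-D3(BJ)/def2-SVP in the gas phase and a barrier is counted from the separated molecules. The step has a barrier that comes to 26.8 kcal/mol above the separated molecules, in electronic energy at ωB97M-V/def2-TZVP//B3LYP-D3(BJ)/def2-SVP in the gas phase. The two partners also form a complex at the reactant end of the path, and this minimum is a starting point of its own. The same saddle point then stands at a barrier that comes to 29.0 kcal/mol above the complex of the two partners, in electronic energy at ωB97M-V/def2-TZVP//B3LYP-D3(BJ)/def2-SVP in the gas phase. How far apart do the two zeros lie? Counted from the complex of the two partners the barrier in electronic energy at B3LYP-D3(BJ)/def2-SVP in the gas phase is 4.0 kcal/mol higher than counted from the separated molecules. The depth of the complex is no sharp number here: in a double-zeta basis close partners borrow each other's basis functions, and that lowers both the complex and the transition state by a few kcal/mol against the separated molecules.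

Now the level of theory, with the structures held fixed. Level after level on the same structures (the saddle point and the minima on both sides, from B3LYP-D3(BJ)/def2-SVP), the barrier in electronic energy above the separated molecules in the gas phase reads 21.2 kcal/mol at B3LYP-D3(BJ)/def2-SVP, 25.2 kcal/mol at M06-2X/6-311+G(d,p), 27.2 kcal/mol at ωB97X-D/6-311+G(d,p), 24.8 kcal/mol at ωB97X-D/def2-SVP and 26.8 kcal/mol at ωB97M-V/def2-TZVP. Set against the geometry's own level, in electronic energy in the gas phase, the change from B3LYP-D3(BJ)/def2-SVP to M06-2X/6-311+G(d,p)//B3LYP-D3(BJ)/def2-SVP raises the barrier, counted from the separated molecules, by 4.0 kcal/mol. In the same comparison, in electronic energy in the gas phase, the change from B3LYP-D3(BJ)/def2-SVP to ωB97X-D/6-311+G(d,p)//B3LYP-D3(BJ)/def2-SVP raises the barrier, counted from the separated molecules, by 6.0 kcal/mol, and in electronic energy in the gas phase, the change from B3LYP-D3(BJ)/def2-SVP to ωB97X-D/def2-SVP//B3LYP-D3(BJ)/def2-SVP raises the barrier, counted from the separated molecules, by 3.6 kcal/mol.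

The medium comes last, with two solvents and two continuum models for each. Going from the gas phase to a conductor-like polarizable continuum model of toluene at B3LYP-D3(BJ)/def2-SVP, in electronic energy, moves the barrier, counted from the separated molecules, by 0.9 kcal/mol: the two values count as about the same. Next, going from the gas phase to the SMD (solvation model based on density) continuum model of toluene at B3LYP-D3(BJ)/def2-SVP, in electronic energy, moves the barrier, counted from the separated molecules, by 0.8 kcal/mol: the two values count as about the same. For the other solvent, going from the gas phase to a conductor-like polarizable continuum model of acetonitrile at B3LYP-D3(BJ)/def2-SVP, in electronic energy, raises the barrier, counted from the separated molecules, by 1.7 kcal/mol, and going from the gas phase to the SMD (solvation model based on density) continuum model of acetonitrile at B3LYP-D3(BJ)/def2-SVP, in electronic energy, raises the barrier, counted from the separated molecules, by 1.2 kcal/mol.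

The path leads to `F[C@@H:4]1[CH:7]=[CH:6][CH2:1][O:3][C@H:9]1C1CCC1`, whose ring holds the new bonds C4-C9 and C1-O3. The step shows a reaction energy that comes to -26.4 kcal/mol between the minima at the two ends of the path, in electronic energy at ωB97M-V/def2-TZVP//B3LYP-D3(BJ)/def2-SVP in the gas phase. The same path shows a reaction energy that comes to -23.2 kcal/mol between the minima at the two ends of the path, in electronic energy at B3LYP-D3(BJ)/def2-SVP in the gas phase.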